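`O=Cc1cccc([C:2]#[N+:8][S-:5])c1.[CH:7]#[CH:9]>>O=Cc1cccc(-[c:2]2[n:8][s:5][cH:9][cH:7]2)c1`

`COCc1cccc([C:2]#[N+:8][S-:5])c1.[CH:7]#[CH:9]>>COCc1cccc(-[c:2]2[n:8][s:5][cH:9][cH:7]2)c1`

Taken from left to right as drawn, the one reaction is a 1,3-dipolar cycloaddition of a nitrile sulfide to an alkyne and so is the other.

One group is all that separates the two drawings: the formyl member has a formyl group on the benzene ring, and the methoxymethyl member has a methoxymethyl group at that same ring position. On the left-hand side of each reaction stand two molecules. One is the aryl nitrile sulfide, with the chain C2, N8, S5, a positive formal charge on N8 and a negative one on S5. The other is ethyne, with C7 and C9 joined by a triple bond. On the right-hand side stands one molecule with neither formal charge: C2, N8, S5, C9 and C7 make a five-membered ring, and the benzene ring is bonded to C2. In both members the right-hand side has two bonds that the left-hand side lacks, C2-C7 and S5-C9. No bond is gone: C2-N8 and C7-C9, each drawn triple on the left, are bonds of the five-membered ring on the right. The changed group sits further off on both sides: it stands on a benzene carbon meta to the carbon bearing C2, so it is on none of the atoms whose bonds change and next to none of them.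

Right-hand side less left-hand side, taken between the separate, relaxed molecules of the two sides: that is either member's reaction energy; a difference of 1.0 kcal/mol or less is too close to call; above that, the lower reaction energy is the more negative or less positive one; in the solvent model no structure is relaxed again: reactants and products stand as optimised in the gas phase; what is compared throughout is the electronic reaction energy at B3LYP-D3(BJ)/def2-SVP.

For the reaction energy in the gas phase the calculation returns -84.3 kcal/mol for the formyl member and -82.6 kcal/mol for the methoxymethyl member: the formyl member is lower in reaction energy by 1.7 kcal/mol.

In a conductor-like polarizable continuum model of toluene, -82.2 kcal/mol is computed as the reaction energy of the formyl member, -80.6 kcal/mol as that of the methoxymethyl member; the formyl member's reaction energy is the lower of the two, by 1.6 kcal/mol.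

Run the methoxymethyl member's reaction forwards and the formyl member's backwards, on paper: the energy of that exchange is the methoxymethyl member's reaction energy less the formyl member's.

As the medium changes, the formyl member's reaction energy shifts by +2.1 kcal/mol, the methoxymethyl member's by +2.0 kcal/mol; with its sign, the difference is +1.7 kcal/mol before and +1.6 kcal/mol after the change, 0.1 kcal/mol apart.

In this class, where 363 pairs of 281 reactions are counted, the median sizes are 1.8 kcal/mol for the shift of a reaction energy and 0.2 kcal/mol for the change of a difference; in eight pairs out of ten the change stays at 0.6 kcal/mol or less; of 186 pairs with a lower member in the gas phase, that member is still the lower in the conductor-like model of toluene in 176, the other one in none, and the call is too close in 10; that count includes this pair.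

If the pair is a new one of this class, the difference in the conductor-like model of toluene can be put equal to the one in the gas phase, a rule that is off by 0.6 kcal/mol or less eight times out of ten; the ranking is kept in 176 of 186 ranked pairs; single reaction energies are shifted at least twice as much, 1.8 kcal/mol against 0.2 kcal/mol in the median; the 0.6 kcal/mol reflects how the differences scatter, not how accurate the continuum model is.

This pair: a change of 0.1 kcal/mol in the difference, within the 0.6 kcal/mol that covers eight pairs in ten; the ranking is the same both times: the formyl member lies lower in the gas phase and in the conductor-like model of toluene.

How often such an estimate holds was counted on some computed cases of the class; for further cases it may hold less often.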